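In which sense does the dipole `C=[N+]1CCC(=O)[N-]1` add across the alkyne `CC#CCC(=O)OC`, and how do the two transition states compare?

The answer starts from the drawn structures. In `O=C1CC[N+:5](=[CH2:1])[N-:6]1` the methylene carbon C1 is doubly bonded to the ring nitrogen N5, which has a formal positive charge. Its neighbour N6 has the formal negative charge and is bonded to the ring carbonyl carbon. In `COC(=O)C[C:3]#[C:7]C` the triple bond joins C3 and C7. C3 carries a methylene group that bears the methyl ester, and C7 carries a methyl group. Each end of the dipole can meet either alkyne carbon, and that makes the fork.

On path 2, drawn as `O=C1CC[N+:5](=[CH2:1])[N-:6]1.COC(=O)C[C:3]#[C:7]C>>COC(=O)C[C:3]1=[C:7](C)[N:6]2C(=O)CC[N:5]2[CH2:1]1`, C1-C3 and N6-C7 form. On path 1, drawn as `O=C1CC[N+:5](=[CH2:1])[N-:6]1.COC(=O)C[C:3]#[C:7]C>>COC(=O)C[C:3]1=[C:7](C)[CH2:1][N:5]2CCC(=O)[N:6]21`, C1-C7 and N6-C3 form. On each path C1-N5 drops to a single bond and C3-C7 drops to a double bond. The two products differ in where C3 ends up: bonded to C1 in `COC(=O)C[C:3]1=[C:7](C)[N:6]2C(=O)CC[N:5]2[CH2:1]1`, bonded to N6 in `COC(=O)CC1=C(C)CN2CCC(=O)N12`.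

The forecaster reasoned that neither substituent was conjugated with the triple bond, and that small effects would therefore set the direction. The forecaster mistook C1 for the more nucleophilic end because N6 shared its charge with the amide carbonyl, but in an azomethine imine that end is the nitrogen, here N6. The forecaster argued that the ester-bearing methylene would pull density inductively from C3. The forecaster reasoned that C7 would then hold its pi density less tightly, and that C1 should bond to it while N6 closed onto C3. The forecaster expected that path 1 would have the lower barrier, and it guessed a value for the gap.

The level is ωB97M-V/def2-TZVP//B3LYP-D3(BJ)/def2-SVP in the gas phase, the energies are given in electronic energy and a barrier is counted from the separated molecules, unless something else is named. On the direction, the blind forecast that path 1 would have the lower barrier holds: the barrier in electronic energy above the separated molecules at ωB97M-V/def2-TZVP//B3LYP-D3(BJ)/def2-SVP in the gas phase on path 1, 5.7 kcal/mol, is lower than that on path 2, 7.5 kcal/mol. The blind forecast of 1.3 kcal/mol for the gap by which path 1 would lie below the other, both barriers taken in electronic energy above the separated molecules at ωB97M-V/def2-TZVP//B3LYP-D3(BJ)/def2-SVP in the gas phase, came out 0.5 kcal/mol too small, which counts as a hit.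

In the calculation, path 1 is favoured over path 2, of the paths computed. In figures, the barrier in electronic energy above the separated molecules at ωB97M-V/def2-TZVP//B3LYP-D3(BJ)/def2-SVP in the gas phase of path 1 lies 1.8 kcal/mol below that of path 2.

What do the two transition states look like? Charges are IAO charges and bond orders are Wiberg bond orders in the IAO basis, at B3LYP-D3(BJ)/def2-SVP. On path 2, C1-C3 has made 36% of its change in bond order at the transition state of path 2, and N6-C7 has made 22% of its change in bond order. On path 1, C1-C7 has made 37% of its change in bond order at the transition state of path 1, and N6-C3 has made 22% of its change in bond order. The transition state is early in both paths.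

The charges come next, beginning with the alkyne carbons. Path 2 has C3 with a charge of -0.11 e at the transition state of path 2 and C7 with a charge of 0.02 e. Path 1 shows C7 with a charge of -0.07 e at the transition state of path 1 and C3 with a charge of 0.00 e. The two paths are about the same in the charge on C1 and the charge on N6, all at the transition state.

For the two products, the reaction energy in electronic energy between the separate, relaxed molecules of the two sides at ωB97M-V/def2-TZVP//B3LYP-D3(BJ)/def2-SVP in the gas phase on path 2, -60.6 kcal/mol, and that on path 1, -61.3 kcal/mol, are about the same. Last comes the level of the geometries, where the barrier in electronic energy above the separated molecules at B3LYP-D3(BJ)/def2-SVP in the gas phase on path 1, 0.1 kcal/mol, is lower than that on path 2, 1.9 kcal/mol.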